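Let us start with what is on the board. The dipole is `COC(=O)C[N+:7](=[CH2:4])[O-:1]`, a nitrone with O1 and C4 at its two ends and N7 in the middle, and N7 carries a methylene that bears the ester group. The methyl member takes `C/[CH:8]=[CH:3]/C` as its alkene, and the methoxy member takes `CO/[CH:3]=[CH:8]/C`. In both alkenes C8 carries a methyl group. The one thing we change is the group on C3, and C3 is itself a reacting atom. We can draw the methyl member as `COC(=O)C[N+:7](=[CH2:4])[O-:1].C/[CH:8]=[CH:3]/C>>COC(=O)C[N:7]1[CH2:4][C@H:8](C)[C@@H:3](C)[O:1]1`. O1 forms a new bond to C3, C4 forms a new bond to C8, and a ring of five atoms closes.

From the structures alone, the forecaster reasoned that the filled orbital of the alkene would donate into the dipole. It argued that a methoxy group on C3 would raise that orbital well above where a methyl group would put it. A partial positive charge should also gather at C3, and the oxygen lone pair of the methoxy group should stabilize it better than a methyl group could. The forecaster expected the methoxy member to have the lower barrier, and it guessed a figure for the gap.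

We fix the convention for our energies here: unless something else is named, barriers are counted from the separated molecules and given in electronic energy, in the gas phase, at ωB97M-V/def2-TZVP//B3LYP-D3(BJ)/def2-SVP. On the order of the two barriers, the blind forecast that the methoxy member would have the lower barrier holds: the barrier in electronic energy above the separated molecules at ωB97M-V/def2-TZVP//B3LYP-D3(BJ)/def2-SVP in the gas phase for the methoxy member, 8.9 kcal/mol, is lower than that for the methyl member, 14.8 kcal/mol. The blind forecast of 3.0 kcal/mol for the gap by which the methoxy member would lie below the other, both barriers taken in electronic energy above the separated molecules at ωB97M-V/def2-TZVP//B3LYP-D3(BJ)/def2-SVP in the gas phase, came out 2.9 kcal/mol too small. Going across the pair, the barrier in electronic energy above the separated molecules at ωB97M-V/def2-TZVP//B3LYP-D3(BJ)/def2-SVP in the gas phase of the methoxy member lies 5.9 kcal/mol below that of the methyl member.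

Now we look at each transition state. We begin with O1-C3, the bond closing on the atom we changed, and then go to C4-C8. For the numbers on these bonds, bond orders are Wiberg bond orders in the IAO basis, at B3LYP-D3(BJ)/def2-SVP. Here the two members are about the same in the mean share of their change in bond order that the two forming bonds have made, the share of its change in bond order that C4-C8 has made and the share of its change in bond order that O1-C3 has made, all at the transition state. As for the position along the path, the transition state is early in both members.

What about how evenly the two new bonds form? In the calculation, the synchronicity at the transition state of the methyl member, 0.90, is larger than that at the transition state of the methoxy member, 0.81.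

Next we go to the end of the step, the closed ring in each member, where the reaction energy in electronic energy between the separate, relaxed molecules of the two sides at ωB97M-V/def2-TZVP//B3LYP-D3(BJ)/def2-SVP in the gas phase for the methoxy member, -43.1 kcal/mol, is lower than that for the methyl member, -38.6 kcal/mol.

Last on the board goes a second computed pair of barriers: the barrier in electronic energy above the separated molecules at B3LYP-D3(BJ)/def2-SVP in the gas phase for the methyl member, 8.4 kcal/mol, is higher than that for the methoxy member, 1.9 kcal/mol.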